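I start with the drawing and nothing else. Here is the dimethylcarbamoyl member as drawn: `CN(C)C(=O)[CH:9]=[N+:7]=[N-:1].CO[C:4]#[CH:8]>>CO[C:4]1=[CH:8][N:1]=[N:7][C@@H:9]1C(=O)N(C)C`. Its diazo carbon C9 carries the dimethylcarbamoyl group. The methoxycarbonyl member starts from `COC(=O)[CH:9]=[N+:7]=[N-:1]`, with the ester group on that same C9. The partner in both is `[CH:8]#[C:4]OC`, with its methoxy group on C4 and a hydrogen on C8. Two bonds form: C9-C4 and N1-C8. C9-N7 drops to a single bond, and C4-C8 drops from a triple to a double bond. The product ring has five atoms. The changed group sits on C9, an atom that gains a bond. I commit to that and move on.

Before any number, I set down a forecast made from the structures alone. The forecaster reasoned that the filled orbital of the alkyne would interact with the empty orbital of the dipole. It reasoned that a stronger pull on the diazo carbon should lower the barrier. The forecaster judged the ester group to be the stronger acceptor. The forecaster argued that the amide nitrogen would push electron density back into its carbonyl. The forecaster expected the methoxycarbonyl member to have the lower barrier by a definite gap.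

For energies, here the level is ωB97M-V/def2-TZVP//B3LYP-D3(BJ)/def2-SVP in the gas phase, energies are told in electronic energy and a barrier is measured from the separated molecules, save where something else is named. On the two barriers, the blind forecast that the methoxycarbonyl member would have the lower barrier does not hold: the barrier in electronic energy above the separated molecules at ωB97M-V/def2-TZVP//B3LYP-D3(BJ)/def2-SVP in the gas phase for the dimethylcarbamoyl member, 17.4 kcal/mol, is lower than that for the methoxycarbonyl member, 19.0 kcal/mol. In the calculation, the barrier in electronic energy above the separated molecules at ωB97M-V/def2-TZVP//B3LYP-D3(BJ)/def2-SVP in the gas phase of the dimethylcarbamoyl member lies 1.6 kcal/mol below that of the methoxycarbonyl member. The blind forecast of 1.5 kcal/mol for the gap by which the methoxycarbonyl member would lie below the other, both barriers taken in electronic energy above the separated molecules at ωB97M-V/def2-TZVP//B3LYP-D3(BJ)/def2-SVP in the gas phase, came out 3.1 kcal/mol too large.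

Now I turn to the transition states. In each member the reacting atoms form a ring of five atoms, and the carbonyl group on C9 stands s-cis. I take the bonds one at a time. I look at C9-C4, the new bond on the changed carbon, and then at N1-C8. For the progress of these bonds, by bond order is meant the Wiberg bond order in the IAO basis, at B3LYP-D3(BJ)/def2-SVP. I set the two members side by side: the two members are about the same in the C9-C4 distance, the N1-C8 distance, the mean share of their change in bond order that the two forming bonds have made and the synchronicity, all at the transition state.

Where on the path do the saddle points sit? The transition state is early in both members.

Where does the step end? The reaction energy in electronic energy between the separate, relaxed molecules of the two sides at ωB97M-V/def2-TZVP//B3LYP-D3(BJ)/def2-SVP in the gas phase for the dimethylcarbamoyl member, -59.6 kcal/mol, is lower than that for the methoxycarbonyl member, -56.6 kcal/mol.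

One check remains, at the level of the geometries. There, the barrier in electronic energy above the separated molecules at B3LYP-D3(BJ)/def2-SVP in the gas phase for the dimethylcarbamoyl member, 13.2 kcal/mol, is lower than that for the methoxycarbonyl member, 15.3 kcal/mol.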